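Good morning. Start with me at the reactant end of the path, with the open chain on the left of this scheme, where every bond stands as drawn: `CC(C)C[C:6]#[N+:8][N-:4]/[CH:3]=[N:7]/C>>CC(C)C[c:6]1[n:7](C)[cH:3][n:4][n:8]1`. As drawn, from left to right, this step is a ring closure of an N-imidoyl nitrile imine to a 4H-1,2,4-triazole.

Read the left side with me, atom by atom. C6 carries the isobutyl group and is triply bonded to N8, which has a positive formal charge. N8 is joined to N4, which has a negative formal charge. N4 is joined to C3, the carbon that bears one hydrogen, and C3 is double bonded to N7, which carries the methyl group.

Now the right side. You see a five-membered ring with no formal charges. Walk round it and you meet C6, N7, C3, N4 and N8, with the isobutyl group still on C6 and the methyl group still on N7.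

Compare the two sides and you can list the changes yourself. C6-N7 is the new bond, and it closes the ring. C3-N7 drops to a single bond. N4-C3 rises to a double bond. C6-N8 is drawn triple on the left and double on the right.

You now have the structures; the rest needs numbers from the calculation. For the energies, unless the sentence names something else, read every energy as electronic energy at B3LYP-D3(BJ)/def2-SVP in the gas phase and every barrier as measured from the minimum at the reactant end of the path. Also, by bond order is meant the Wiberg bond order in the IAO basis.

Take C6 and N7, the two atoms of the new bond, and stop at a point on the path. The point at 1% of the stretch of the path in which the bonds change has an electronic energy at B3LYP-D3(BJ)/def2-SVP in the gas phase of 6.9 kcal/mol above the minimum at the reactant end of the path, with 2.62 Å for C6-N7 (bond order 0.12).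

Where does the transition state lie? The transition state is reached at 16% of the stretch of the path in which the bonds change. And how high is it? The climb comes out as a barrier of 7.4 kcal/mol above the minimum at the reactant end of the path, in electronic energy at B3LYP-D3(BJ)/def2-SVP in the gas phase. Beside it stands a barrier of 5.5 kcal/mol above the minimum at the reactant end of the path, in electronic energy at ωB97M-V/def2-TZVP//B3LYP-D3(BJ)/def2-SVP in the gas phase.

How far has the bond change come there? Judged by how far the bond change has come at the transition state, 12% (under 40% early, over 60% late), the transition state is early; the per cent of the stretch says where it lies on the way, which is another measure. Along the path the bonds change in one stage.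

What do C6 and N7 show further along the path? The point at 51% of the stretch of the path in which the bonds change has an electronic energy at B3LYP-D3(BJ)/def2-SVP in the gas phase of 0.8 kcal/mol above the minimum at the reactant end of the path, with 2.05 Å for C6-N7 (bond order 0.56). At 51% of that stretch the path is not yet at its end: the energy there lies 52.0 kcal/mol above the minimum at the product end of the path. The step as a whole has a reaction energy of -51.2 kcal/mol between the minima at the two ends of the path, in electronic energy at B3LYP-D3(BJ)/def2-SVP in the gas phase. This step's reaction energy is better taken from ωB97M-V/def2-TZVP, which on the same geometries gives -58.8 kcal/mol.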